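`FC(F)(F)[C:9]1=[CH:8][C@@H:1](C2CC2)[O:5]1>>FC(F)(F)[C:9](/[CH:8]=[CH:1]/C1CC1)=[O:5]`

`COc1cccc([C@H:1]2[CH:8]=[C:9](C(F)(F)F)[O:5]2)c1>>COc1cccc(/[CH:1]=[CH:8]/[C:9](C(F)(F)F)=[O:5])c1`

The two reactions shown share their class: either one, taken from left to right as drawn, is a four-electron ring opening of a 2H-oxete.

In both members the left-hand side is a four-membered ring of O5, C1, C8 and C9, with a trifluoromethyl group on C9 and one double bond, between C9 and C8. C1 is a stereocentre there, bearing O5, C8, a hydrogen and the varied group. In both members the right-hand side is an open chain running C1, C8, C9, with O5 as a terminal oxygen on C9. O5-C1 breaks, and no pair of atoms that is unconnected on the left is bonded on the right. The right-hand side has two double bonds that the left-hand side lacks: O5-C9 rises to a double bond, and C8-C1 rises to a double bond, drawn trans, with C9 and the varied group on opposite sides of it. C9-C8 drops to a single bond. The stereocentre at C1 is gone.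

The one group that is changed stands on C1: a cyclopropyl ring in the cyclopropyl member, a 3-methoxyphenyl ring in the 3-methoxyphenyl member. On both sides of each reaction this group is bonded directly to C1, an atom whose bonds change. On the left-hand side C1 is the ring carbon that carries O5, and on the right-hand side it is the chain end. The methoxy group stands further off, at the meta position of the phenyl ring.

What is compared throughout is the electronic reaction energy in the gas phase; right-hand side less left-hand side, taken between the reactant and the product, each at its lowest located minimum: that is either member's reaction energy; the four numbers rest on the structures optimised at B3LYP-D3(BJ)/def2-SVP; which member has the lower, that is the more negative, reaction energy is said only for differences above 1.0 kcal/mol.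

The reaction energies at B3LYP/def2-SVP are -30.5 kcal/mol (the cyclopropyl member) and -33.0 kcal/mol (the 3-methoxyphenyl member): the 3-methoxyphenyl member is lower in reaction energy by 2.5 kcal/mol.

Taken at B3LYP-D3(BJ)/def2-SVP, the reaction energy is -30.8 kcal/mol in the cyclopropyl member's case and -32.8 kcal/mol in the 3-methoxyphenyl member's; the two differ by 2.0 kcal/mol, with the 3-methoxyphenyl member the lower.

The difference, the 3-methoxyphenyl member's reaction energy less the cyclopropyl member's, is what a formal exchange would cost or give: the 3-methoxyphenyl member's reaction forwards together with the cyclopropyl member's backwards.

The shifts from B3LYP/def2-SVP to B3LYP-D3(BJ)/def2-SVP are -0.3 kcal/mol (the cyclopropyl member) and +0.2 kcal/mol (the 3-methoxyphenyl member): the difference goes from -2.5 kcal/mol to -2.0 kcal/mol, a change of 0.5 kcal/mol.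

Within the class (367 counted pairs from 263 reactions), signs aside, the median is 0.6 kcal/mol for a reaction energy's shift and 0.3 kcal/mol for a difference's change, and 0.6 kcal/mol bounds the change in eight pairs out of ten; ranking is possible at B3LYP/def2-SVP for 309 pairs: at B3LYP-D3(BJ)/def2-SVP the ranking comes out the same in 296, opposite in none, too close to call in 13; this pair is one of the pairs counted for the class.

In the case of one more pair from this class, the difference at B3LYP-D3(BJ)/def2-SVP can be put equal to the one at B3LYP/def2-SVP, a rule that is off by 0.6 kcal/mol or less eight times out of ten; in 296 of the 309 ranked pairs the lower member stays the same; a difference changes by 0.3 kcal/mol in the median, a reaction energy on its own shifts by 0.6 kcal/mol: at least twice as much; the 0.6 kcal/mol reflects how the differences scatter, not how accurate either level is.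

This pair: a change of 0.5 kcal/mol in the difference, within the 0.6 kcal/mol that covers eight pairs in ten; at B3LYP/def2-SVP as at B3LYP-D3(BJ)/def2-SVP, the lower reaction energy belongs to the 3-methoxyphenyl member.

How often such an estimate holds was counted on some computed cases of the class; for further cases it may hold less often.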